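`[CH:5]#[N+:7][O-:1].C[C:6](C)=[CH2:2]>>C[C:6]1(C)[O:1][N:7]=[CH:5][CH2:2]1`

`Fc1ccccc1[C:5]#[N+:7][O-:1].C[C:6](C)=[CH2:2]>>C[C:6]1(C)[O:1][N:7]=[C:5](c2ccccc2F)[CH2:2]1`

Taken from left to right as drawn, the one reaction is a 1,3-dipolar cycloaddition of a nitrile oxide to an alkene and so is the other.

One thing separates the two structures: C5 carries hydrogen in the hydrogen member and a 2-fluorophenyl group in the 2-fluorophenyl member. The left-hand side of each reaction is a nitrile oxide plus an alkene. The nitrile oxide is the chain C5, N7, O1, with a triple C5-N7 bond, a positive formal charge on N7 and a negative one on O1. The alkene is the same in both members: a methylene end, C2, is double-bonded to C6, and C6 bears two methyl groups. The right-hand side is one molecule, a five-membered ring running O1, N7, C5, C2, C6. For both members the ring has two bonds that the left-hand side lacks: C5-C2 and O1-C6. C2-C6 drops to a single bond. C5-N7 is a double bond on the right, and the formal charges are gone. The changed group sits directly on C5, an atom whose bonds change: on the nitrile oxide carbon at the left, on the ring carbon double-bonded to N7 at the right. The fluorine stands on the phenyl carbon next to the one bonded to C5.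

Neither the kind of energy nor the level changes: each number is an electronic reaction energy at B3LYP-D3(BJ)/def2-SVP; the four numbers rest on the structures optimised in the gas phase; both reaction energies are defined alike: the difference between the separate, relaxed molecules of the two sides, with the left-hand side subtracted; reaction energies are ranked with their signs, the more negative being the lower, and not ranked at 1.0 kcal/mol or less apart. In the gas phase the reaction energy of the hydrogen member is -45.0 kcal/mol and that of the 2-fluorophenyl member -46.4 kcal/mol; the 2-fluorophenyl member's reaction energy is the lower of the two, by 1.4 kcal/mol. Taken in a conductor-like polarizable continuum model of toluene, the reaction energy is -45.2 kcal/mol in the hydrogen member's case and -46.4 kcal/mol in the 2-fluorophenyl member's: the 2-fluorophenyl member is lower in reaction energy by 1.2 kcal/mol. The 2-fluorophenyl member's reaction energy less the hydrogen member's equals the energy of an exchange on paper, in which the 2-fluorophenyl member's reaction runs forwards and the hydrogen member's backwards. Putting the conductor-like model of toluene in place of the gas phase shifts the hydrogen member's reaction energy by -0.2 kcal/mol and the 2-fluorophenyl member's by 0.0 kcal/mol; the difference between the two changes by 0.2 kcal/mol, from -1.4 kcal/mol to -1.2 kcal/mol. For this class the count runs over 865 pairs, which draw on 961 reactions: by size, reaction energies shift by 0.4 kcal/mol in the median and differences change by 0.3 kcal/mol; eight in ten differences change by no more than 0.7 kcal/mol; a lower member can be named in the gas phase in 624 pairs: in the conductor-like model of toluene the same member is lower in 589, the other in none, and the call is too close in 35; that count includes this pair. For a pair of the class that was not counted, the difference in the gas phase serves as the estimate in the conductor-like model of toluene, to within 0.7 kcal/mol eight times out of ten; the lower member stays the lower in 589 of 624 pairs that can be ranked; for a single reaction energy the median shift is 0.4 kcal/mol, above the difference's 0.3 kcal/mol yet under two times that; the accuracy of the continuum model is not what these counts test. The rule, applied to this pair, misses by 0.2 kcal/mol, within the 0.7 kcal/mol allowed; and the 2-fluorophenyl member keeps the lower reaction energy from the gas phase to the conductor-like model of toluene.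

How often such an estimate holds was counted on some computed cases of the class; for further cases it may hold less often.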